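The groups around the reacting atoms stand in the drawing: `O=C1CC[N+:3](=[CH2:6])[N-:5]1.FC(F)(F)c1ccc([C:1]#[CH:2])cc1>>O=C1CC[N:3]2[CH2:6][C:1](c3ccc(C(F)(F)F)cc3)=[CH:2][N:5]12`. The left-hand molecule is a five-membered ring with two adjacent nitrogens. N3 carries a positive charge and is joined to the methylene carbon C6 by a double bond. N5 carries a negative charge and stands next to the carbonyl carbon of the ring. In the right-hand molecule, C1 bears a benzene ring with a trifluoromethyl group at the para position, and C2 bears a hydrogen. C1-C2 is a triple bond.

Which bonds change? The new bonds are C6-C1 and N5-C2. C6-N3 drops to a single bond, and C1-C2 is a double bond in the product. The product as drawn holds two five-membered rings that share the bond between the nitrogens.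

As drawn, from left to right, this step is a 1,3-dipolar cycloaddition of an azomethine imine to an alkyne.

What would one expect from these structures? The forecaster thought that an alkyne like this one would need some activation. The forecaster reasoned that the trifluoromethyl group would lower the frontier orbitals of the alkyne and help the barrier. It reasoned that two pi bonds would give way to two sigma bonds in a conjugated product. The reaction energy should come out negative.

How high is the climb to the saddle point? Unless the sentence names something else, read every energy as electronic energy at ωB97M-V/def2-TZVP on geometries from B3LYP-D3(BJ)/def2-SVP in the gas phase and every barrier as measured from the separated molecules. Here the calculation finds a barrier of 9.8 kcal/mol in electronic energy above the separated molecules at ωB97M-V/def2-TZVP//B3LYP-D3(BJ)/def2-SVP in the gas phase. The blind forecast of 18.0 kcal/mol for the barrier in electronic energy above the separated molecules at ωB97M-V/def2-TZVP//B3LYP-D3(BJ)/def2-SVP in the gas phase lies 8.2 kcal/mol over the calculated value.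

What does the same saddle point cost in other kinds of energy? Zero-point energy brings a barrier of 10.8 kcal/mol in electronic energy with zero-point energy above the separated molecules at ωB97M-V/def2-TZVP//B3LYP-D3(BJ)/def2-SVP in the gas phase. Enthalpy comes next, with a barrier of 10.5 kcal/mol in enthalpy above the separated molecules at ωB97M-V/def2-TZVP//B3LYP-D3(BJ)/def2-SVP in the gas phase. Going from electronic energy to enthalpy at B3LYP-D3(BJ)/def2-SVP in the gas phase moves the barrier, counted from the separated molecules, by 0.7 kcal/mol: the two values count as about the same. Free energy then shows a barrier of 23.3 kcal/mol in free energy (harmonic, 1 atm) above the separated molecules at ωB97M-V/def2-TZVP//B3LYP-D3(BJ)/def2-SVP in the gas phase. Going from electronic energy to free energy (harmonic, 1 atm) at B3LYP-D3(BJ)/def2-SVP in the gas phase raises the barrier, counted from the separated molecules, by 13.5 kcal/mol.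

What happens to the soft vibrations? The treatment of low modes after Grimme gives each vibration an entropy between that of a harmonic oscillator and that of a free rotor, closer to the rotor the softer the vibration, while zero-point energy and enthalpy stay harmonic. This treatment yields a barrier of 24.6 kcal/mol in free energy (low modes after Grimme, 1 atm) above the separated molecules at ωB97M-V/def2-TZVP//B3LYP-D3(BJ)/def2-SVP in the gas phase. Going from electronic energy to free energy (low modes after Grimme, 1 atm) at B3LYP-D3(BJ)/def2-SVP in the gas phase raises the barrier, counted from the separated molecules, by 14.8 kcal/mol.

And the standard state? The other standard state gives a barrier of 21.4 kcal/mol in free energy (harmonic, 1 M) above the separated molecules at ωB97M-V/def2-TZVP//B3LYP-D3(BJ)/def2-SVP in the gas phase. With the Grimme treatment, it gives a barrier of 22.7 kcal/mol in free energy (low modes after Grimme, 1 M) above the separated molecules at ωB97M-V/def2-TZVP//B3LYP-D3(BJ)/def2-SVP in the gas phase.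

What do other levels make of the same saddle point? With the saddle point and the minima on both sides kept as optimised at B3LYP-D3(BJ)/def2-SVP, the barrier in electronic energy above the separated molecules in the gas phase comes to 6.0 kcal/mol at B3LYP-D3(BJ)/def2-SVP, 5.5 kcal/mol at B3LYP-D3(BJ)/6-31G(d), 7.7 kcal/mol at ωB97X-D/def2-SVP, 12.0 kcal/mol at ωB97X-D/def2-TZVP and 9.8 kcal/mol at ωB97M-V/def2-TZVP. Each level can be set against the one that gave the geometries. The first comparison swaps the basis set alone: in electronic energy in the gas phase, the change from B3LYP-D3(BJ)/def2-SVP to B3LYP-D3(BJ)/6-31G(d)//B3LYP-D3(BJ)/def2-SVP moves the barrier, counted from the separated molecules, by 0.5 kcal/mol: the two values count as about the same. A second swaps the functional: in electronic energy in the gas phase, the change from B3LYP-D3(BJ)/def2-SVP to ωB97X-D/def2-SVP//B3LYP-D3(BJ)/def2-SVP raises the barrier, counted from the separated molecules, by 1.7 kcal/mol. A third swaps functional and basis set: in electronic energy in the gas phase, the change from B3LYP-D3(BJ)/def2-SVP to ωB97X-D/def2-TZVP//B3LYP-D3(BJ)/def2-SVP raises the barrier, counted from the separated molecules, by 6.0 kcal/mol.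

Where does the step lead? The step has a -59.7 kcal/mol reaction energy in electronic energy between the separate, relaxed molecules of the two sides at ωB97M-V/def2-TZVP//B3LYP-D3(BJ)/def2-SVP in the gas phase. The blind forecast of -46.0 kcal/mol for the reaction energy in electronic energy between the separate, relaxed molecules of the two sides at ωB97M-V/def2-TZVP//B3LYP-D3(BJ)/def2-SVP in the gas phase lies 13.7 kcal/mol over the calculated value. The path shows a -51.4 kcal/mol reaction energy in electronic energy between the minima at the two ends of the path at ωB97M-V/def2-TZVP//B3LYP-D3(BJ)/def2-SVP in the gas phase. The same path also shows a -51.5 kcal/mol reaction energy in electronic energy between the minima at the two ends of the path at B3LYP-D3(BJ)/def2-SVP in the gas phase.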